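Let us begin with the bonds, and you can follow them on the labelled reaction `[CH2:1]=[CH:3][CH:5]=[CH2:6].O=C(C(F)(F)F)[CH:4]=[CH2:7]>>O=C(C(F)(F)F)[C@H:4]1[CH2:6][CH:5]=[CH:3][CH2:1][CH2:7]1`. Two new bonds are needed: C1-C7 forms and C6-C4 forms. Each one joins a methylene end of the diene `[CH2:1]=[CH:3][CH:5]=[CH2:6]` to one carbon of the vinyl group in `O=C(C(F)(F)F)[CH:4]=[CH2:7]`. What happens to the bonds in between? C1-C3 drops to a single bond, C5-C6 drops to a single bond, C7-C4 drops to a single bond, and C3-C5 rises to a double bond. Nothing breaks outright. What do you get? The product `O=C(C(F)(F)F)[C@H:4]1[CH2:6][CH:5]=[CH:3][CH2:1][CH2:7]1`, a cyclohexene in which C4 carries the trifluoroacetyl group.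

Now picture the saddle point. The reacting atoms form a ring of six atoms there, the diene is s-cis, and the approach is exo. You need one convention before any energy is named, and here it is: the level is B3LYP-D3(BJ)/def2-SVP in the gas phase and the energies are given in electronic energy, unless something else is named; a barrier is counted from the separated molecules. The saddle point and the minima on both sides of it were optimised at that level, and each of the other levels is a single point on those geometries.

So what is open? How high is the barrier of this step? And how does that number differ when you go from the geometry's own level to each of the others? Take the levels in the order their names suggest, and take the shifts before the barriers.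

We start by leaving out the dispersion term and changing the basis set: in electronic energy in the gas phase, the change from B3LYP-D3(BJ)/def2-SVP to B3LYP/6-31G(d)//B3LYP-D3(BJ)/def2-SVP raises the barrier, counted from the separated molecules, by 7.9 kcal/mol. What if the dispersion term stays? Then in electronic energy in the gas phase, the change from B3LYP-D3(BJ)/def2-SVP to B3LYP-D3(BJ)/6-31G(d)//B3LYP-D3(BJ)/def2-SVP moves the barrier, counted from the separated molecules, by 0.8 kcal/mol, which counts as about the same. The remaining level has another functional and another basis set, and in electronic energy in the gas phase, the change from B3LYP-D3(BJ)/def2-SVP to M06-2X/6-311+G(d,p)//B3LYP-D3(BJ)/def2-SVP raises the barrier, counted from the separated molecules, by 4.3 kcal/mol.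

With the shifts in hand, you are ready for the barriers themselves. For this cycloaddition, the barrier in electronic energy above the separated molecules in the gas phase, always with the saddle point and the minima on both sides as optimised at B3LYP-D3(BJ)/def2-SVP, comes to 6.6 kcal/mol at B3LYP-D3(BJ)/def2-SVP, 14.6 kcal/mol at B3LYP/6-31G(d), 5.8 kcal/mol at B3LYP-D3(BJ)/6-31G(d) and 11.0 kcal/mol at M06-2X/6-311+G(d,p).

And where does the step end in energy? At the geometry's own level the calculation finds a -46.4 kcal/mol reaction energy in electronic energy between the separate, relaxed molecules of the two sides at B3LYP-D3(BJ)/def2-SVP in the gas phase. Next in our order comes a -37.9 kcal/mol reaction energy in electronic energy between the separate, relaxed molecules of the two sides at B3LYP/6-31G(d)//B3LYP-D3(BJ)/def2-SVP in the gas phase. With the dispersion term kept, you have a -46.2 kcal/mol reaction energy in electronic energy between the separate, relaxed molecules of the two sides at B3LYP-D3(BJ)/6-31G(d)//B3LYP-D3(BJ)/def2-SVP in the gas phase. The remaining single point yields a -47.4 kcal/mol reaction energy in electronic energy between the separate, relaxed molecules of the two sides at M06-2X/6-311+G(d,p)//B3LYP-D3(BJ)/def2-SVP in the gas phase.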